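The two reactions are `CO[C@H:7]1[C:2](=O)[CH:4]=[C:3]1[N+](=O)[O-]>>CO/[CH:7]=[C:3](/[N+](=O)[O-])[CH:4]=[C:2]=O` and `CO[C@@H:7]1[C:2](=O)[CH:4]=[C:3]1O[Si](C)(C)C>>CO/[CH:7]=[C:3](/O[Si](C)(C)C)[CH:4]=[C:2]=O`. The two reactions shown share their class: either one, taken from left to right as drawn, is an electrocyclic ring opening of a cyclobutenone to a vinylketene.

The single change between the two left-hand structures is the group on C3: a nitro group, bonded through nitrogen, in the nitro member, and a trimethylsiloxy group, bonded through oxygen, in the trimethylsiloxy member. On the left-hand side of each reaction stands a four-membered carbocycle of C2, C4, C3 and C7. C2 is the ring's carbonyl carbon, C4 and C3 share the ring's double bond, and C7 carries a methoxy group and one hydrogen. On the right-hand side of each stands an open chain running C7, C3, C4, C2, with a ketene at its C2 end. The same bonds change in both members. C2-C7 breaks, and the ring is gone with it. C3-C7 rises to a double bond. C2-C4 rises to a double bond. C4-C3 drops to a single bond. No bond forms between atoms that are unbonded on the left-hand side. The changed group stands directly on C3 on both sides, an atom whose bonds change: in the ring, C3 lies next to C7, one end of the broken bond; in the chain, C3 is the carbon between C7 and C4.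

Lower means more negative or less positive, and a lower member is named only where the two differ by more than 1.0 kcal/mol; only the level changes; the reaction energies stay electronic and in the gas phase; both reaction energies are defined alike: the difference between the reactant and the product, each at its lowest located minimum, with the left-hand side subtracted; structures are not part of the comparison: reactants and products are those optimised at B3LYP-D3(BJ)/def2-SVP for both levels.

At M06-2X/def2-TZVP, -17.9 kcal/mol is computed as the reaction energy of the nitro member, 2.8 kcal/mol as that of the trimethylsiloxy member, so that the nitro member lies 20.7 kcal/mol lower.

The reaction energies at ωB97M-V/def2-TZVP are -14.7 kcal/mol (the nitro member) and 5.5 kcal/mol (the trimethylsiloxy member): a difference of 20.2 kcal/mol, and the nitro member lies lower.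

On paper, the trimethylsiloxy member's reaction forwards and the nitro member's backwards add up to an exchange, whose energy is the trimethylsiloxy member's reaction energy less the nitro member's.

The shifts from M06-2X/def2-TZVP to ωB97M-V/def2-TZVP are +3.2 kcal/mol (the nitro member) and +2.7 kcal/mol (the trimethylsiloxy member); with its sign, the difference is +20.7 kcal/mol before and +20.2 kcal/mol after the change, 0.5 kcal/mol apart.

For 350 pairs from 307 reactions of the class, this change of level shifts a reaction energy by 2.4 kcal/mol and the difference within a pair by 0.3 kcal/mol, median sizes; in eight pairs out of ten the difference changes by at most 0.6 kcal/mol; for the 247 pairs that can be ranked at M06-2X/def2-TZVP, the ranking at ωB97M-V/def2-TZVP is the same in 229, reversed in none and too close to call in 18; that count includes this pair.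

For a pair of the class that was not counted, take the difference as it stands at M06-2X/def2-TZVP and use that value at ωB97M-V/def2-TZVP: eight pairs out of ten stay within 0.6 kcal/mol; in 229 of the 247 ranked pairs the lower member stays the same; for a single reaction energy the median shift is 2.4 kcal/mol, two times the difference's 0.3 kcal/mol or more; what is measured is the change of level, not the error of either level.

This pair's own difference changes by 0.5 kcal/mol between the two settings, within the rule's 0.6 kcal/mol; the ranking is the same both times: the nitro member lies lower at M06-2X/def2-TZVP and at ωB97M-V/def2-TZVP.

How often such an estimate holds was counted on some computed cases of the class; for further cases it may hold less often.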